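`CC/[CH:7]=[N+:5](/C)[CH2-:6].CO[C:4](C)=[CH2:8]`

The single change sits on C4 of the alkene. The methoxy member uses `CO[C:4](C)=[CH2:8]`, and the hydroxymethyl member uses `C[C:4](CO)=[CH2:8]`. C4 carries a methyl group in both. In the methoxy member an oxygen is bonded directly to C4; in the hydroxymethyl member a methylene carbon stands between C4 and the oxygen.

Both alkenes meet the same dipole, `CC/[CH:7]=[N+:5](/C)[CH2-:6]`. Its N5 bears the formal positive charge and its C6 the formal negative charge, while C7 carries an ethyl group. The methoxy member runs as `CC/[CH:7]=[N+:5](/C)[CH2-:6].CO[C:4](C)=[CH2:8]>>CC[C@H:7]1[N:5](C)[CH2:6][CH2:8][C@@:4]1(C)OC`. Two bonds form, C7-C4 and C6-C8, and the product `CC[C@H:7]1[N:5](C)[CH2:6][CH2:8][C@@:4]1(C)OC` holds a five-membered ring of N5, C6, C8, C4 and C7. C7-N5 drops to a single bond, and C4-C8 drops to a single bond. The varied group therefore stands on an atom that gains a bond, and its neighbour C8 gains one as well.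

What does the swap of groups do to the barrier? For the energies, what follows is electronic energy at ωB97M-V/def2-TZVP on geometries from B3LYP-D3(BJ)/def2-SVP in the gas phase, with each barrier counted from the separated molecules, wherever nothing else is named. Across the pair, going from the methoxy member to the hydroxymethyl member lowers the barrier in electronic energy above the separated molecules at ωB97M-V/def2-TZVP//B3LYP-D3(BJ)/def2-SVP in the gas phase by 6.3 kcal/mol, from 10.1 kcal/mol to 3.8 kcal/mol.

What do the two transition states look like? Each has the endo shape, with the methyl group as the reference group. For the quantities ahead, by bond order is meant the Wiberg bond order in the IAO basis, by charge the IAO charge, at B3LYP-D3(BJ)/def2-SVP.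

How long is C7-C4, the new bond on the changed carbon? In the calculation, C7-C4 at the transition state of the hydroxymethyl member, 2.48 Å, is longer than that bond at the transition state of the methoxy member, 2.43 Å.

And C6-C8, the new bond on the other alkene carbon? In the optimised structures, C6-C8 at the transition state of the methoxy member, 2.39 Å, is shorter than that bond at the transition state of the hydroxymethyl member, 2.44 Å.

How do the two new bonds stand against each other inside each member? Within the methoxy member, C6-C8 at the transition state of the methoxy member, 2.39 Å, is shorter than C7-C4, 2.43 Å. Within the hydroxymethyl member, C6-C8 at the transition state of the hydroxymethyl member, 2.44 Å, is shorter than C7-C4, 2.48 Å. As for how far each bond has come, C6-C8 and C7-C4 are about equally far along at the transition state of the methoxy member, and at the transition state of the hydroxymethyl member, C6-C8 and C7-C4 are about equally far along. Along the path, the transition state is early in both members.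

Where does each step end? At the close of the path, the reaction energy in electronic energy between the separate, relaxed molecules of the two sides at ωB97M-V/def2-TZVP//B3LYP-D3(BJ)/def2-SVP in the gas phase for the hydroxymethyl member, -72.8 kcal/mol, is lower than that for the methoxy member, -63.4 kcal/mol.

What charge sits on the reacting carbons? On the dipole's side, the two members are about the same in the charge on C7 and the charge on C6, all at the transition state. At C4, the seat of the change, the charge on C4 at the transition state of the methoxy member, 0.17 e, is more positive than that at the transition state of the hydroxymethyl member, -0.04 e. On C8, the alkene carbon bonding to C6, the charge on C8 at the transition state of the hydroxymethyl member, -0.33 e, is more positive than that at the transition state of the methoxy member, -0.39 e.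

Does the charge on C8 go along with the barrier here?

In this pair the lower barrier in electronic energy above the separated molecules at ωB97M-V/def2-TZVP//B3LYP-D3(BJ)/def2-SVP in the gas phase goes with the less negative charge on C8 at the transition state.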